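`FC(F)(F)[C:2]#[N+:1][O-:8].O=C1CCC[CH:4]=[C:6]1Cl>>O=C1CCC[C@@H:4]2[C:2](C(F)(F)F)=[N:1][O:8][C@:6]12Cl`

`C=C[C:2]#[N+:1][O-:8].O=C1CCC[CH:4]=[C:6]1Cl>>C=C[C:2]1=[N:1][O:8][C@:6]2(Cl)C(=O)CCC[C@H:4]12`

The two reactions shown share their class: either one, taken from left to right as drawn, is a 1,3-dipolar cycloaddition of a nitrile oxide to an alkene.

The trifluoromethyl member and the vinyl member share one partner on the left-hand side: a six-membered ring ketone whose ring double bond joins C4, which bears a hydrogen, to C6, which bears the chlorine and is bonded to the carbonyl carbon. The other partner on the left-hand side is in each case a nitrile oxide, an open chain of C2, N1 and O8, with a triple bond between C2 and N1, a formal positive charge on N1 and a formal negative charge on O8. On the right-hand side of each reaction stands one molecule, in which a new ring of five atoms, C2, N1, O8, C6 and C4, is fused to the six-membered ring through C4-C6. The right-hand side has two bonds that the left-hand side lacks: C2-C4 and O8-C6. No bond is gone altogether. C2-N1 drops to a double bond, C4-C6 drops to a single bond, and the formal charges on N1 and O8 are gone. The one group that is changed stands on C2: a trifluoromethyl group in the trifluoromethyl member, a vinyl group in the vinyl member. On the left-hand side it sits directly on C2, an atom whose bonds change. On the right-hand side it sits on that same atom, now a ring atom doubly bonded to N1 and singly bonded to C4.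

Right-hand side less left-hand side, taken between the separate, relaxed molecules of the two sides: that is either member's reaction energy; the four numbers rest on the structures optimised at B3LYP-D3(BJ)/def2-SVP; reaction energies are ranked with their signs, the more negative being the lower, and not ranked at 1.0 kcal/mol or less apart; gas phase and electronic energy are common to the four reaction energies.

At M06-2X/def2-TZVP, -46.0 kcal/mol is computed as the reaction energy of the trifluoromethyl member, -41.9 kcal/mol as that of the vinyl member: the trifluoromethyl member is lower in reaction energy by 4.1 kcal/mol.

The reaction energies at ωB97M-V/def2-TZVP are -50.3 kcal/mol (the trifluoromethyl member) and -47.0 kcal/mol (the vinyl member); the difference comes to 3.3 kcal/mol, and the lower value belongs to the trifluoromethyl member.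

Run the vinyl member's reaction forwards and the trifluoromethyl member's backwards, on paper: the energy of that exchange is the vinyl member's reaction energy less the trifluoromethyl member's.

On going from M06-2X/def2-TZVP to ωB97M-V/def2-TZVP the reaction energy of the trifluoromethyl member shifts by -4.3 kcal/mol, the one of the vinyl member by -5.1 kcal/mol; the difference between the two changes by 0.8 kcal/mol, from +4.1 kcal/mol to +3.3 kcal/mol.

In this class, where 935 pairs of 1,017 reactions are counted, by size, reaction energies shift by 4.2 kcal/mol in the median and differences change by 0.3 kcal/mol; eight in ten differences change by no more than 0.6 kcal/mol; a lower member is named at M06-2X/def2-TZVP in 644 pairs; at ωB97M-V/def2-TZVP that member stays lower in 606, gives way in none, and the call is too close in 38; the pairs counted for the class include this pair.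

If a further pair from the class is to be judged, the difference at ωB97M-V/def2-TZVP can be put equal to the one at M06-2X/def2-TZVP, a rule that is off by 0.6 kcal/mol or less eight times out of ten; in 606 of the 644 ranked pairs the lower member stays the same; single reaction energies are shifted at least twice as much, 4.2 kcal/mol against 0.3 kcal/mol in the median; what is measured is the change of level, not the error of either level.

This pair's own difference changes by 0.8 kcal/mol between the two settings, outside the rule's 0.6 kcal/mol; at M06-2X/def2-TZVP as at ωB97M-V/def2-TZVP, the lower reaction energy belongs to the trifluoromethyl member.

How often such an estimate holds was counted on some computed cases of the class; for further cases it may hold less often.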